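On the board we have `C[C@:9]([CH3:6])([O-:4])[C:5](C1OCCO1)=[O:7]>>C[C:9](=[O:4])[C@@:5](C1OCCO1)([CH3:6])[O-:7]`. The forecaster thought first of the negative oxygen O4, which should push its lone pair into O4-C9. It reasoned that the methyl group C6 would then slide from C9 onto the neighbouring carbonyl carbon C5, and that O7 would take up the negative charge. The forecaster pictured C6 bridged between C9 and C5 at the transition state. The alkoxide should supply the driving force, and the two ring oxygens should make C5 a good acceptor for the arriving methyl group. The forecaster judged the barrier by the migration of a saturated carbon. The forecaster judged the two sides similar in character, so the transition state should be central. It expected C9-C6 and C6-C5 to be stretched alike there, with C9-C6 slightly the shorter since the alkoxide side should still hold the methyl group more tightly.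

Before any calculation, let us read the drawing once more with our own eyes. C9 carries O4, C6, a second methyl group and C5. C5 carries O7 and a five-membered ring with two oxygens in it. On the right C6 is bound to C5, and C9 is left with O4, its second methyl group and C5. C6-C5 forms and C9-C6 breaks. O4-C9 rises to a double bond and C5-O7 drops to a single bond, and the negative charge now stands on O7. The ring is drawn alike on both sides. As drawn, from left to right, this step is an alpha-ketol rearrangement of an alkoxide, a carbon group passing from the carbinol carbon to the carbonyl carbon.

So let us see what the calculation makes of it. It locates a transition state with a single imaginary frequency of 361i cm-1. The path has a single stage. Of the stretching of the two forming and breaking bonds in the imaginary mode, C9-C6 makes up 67%.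

Now we take the lengths one bond at a time, starting with the bond that has to go. In the reactant we have a C9-C6 distance of 1.54 Å at the reactant end of the path. At the transition state the structure has a C9-C6 distance of 2.09 Å at the transition state. The forecast of 2.00 Å for C9-C6 is 0.09 Å shorter than the calculated value and counts as a hit. Now the bond that has to be made, taken from the product side. The product has a C6-C5 distance of 1.56 Å at the product end of the path. Back at the transition state the structure shows a C6-C5 distance of 2.13 Å at the transition state. The forecast of 2.08 Å for C6-C5 is 0.05 Å shorter than the calculated value and counts as a hit. Set beside each other, C9-C6 at the transition state, 2.09 Å, is shorter than C6-C5, 2.13 Å.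

How much bond is left at that stretched geometry, and where has the charge gone? For that we need two more quantities, and the charges are IAO charges and the bond orders are of Wiberg's kind, in the IAO basis, at B3LYP-D3(BJ)/ma-def2-SVP (with p functions on hydrogen). The migrating carbon C6 has a charge of -0.42 e on C6 at the reactant end of the path and a charge of -0.51 e on C6 at the transition state. C9, the carbon it departs from, has a charge of 0.23 e on C9 at the reactant end of the path and a charge of 0.31 e on C9 at the transition state. C5, the carbon it arrives at, has a charge of 0.35 e on C5 at the reactant end of the path and a charge of 0.28 e on C5 at the transition state. The two bonds to C6 come out with a C9-C6 bond order of 0.38 and a C6-C5 bond order of 0.34. The two carbon-oxygen bonds stand with an O4-C9 bond order of 1.44 and a C5-O7 bond order of 1.49. How far is that along the road from one end to the other? C9-C6 has covered 62% of the way to its product bond order, and C6-C5 has covered 36% of the way to its product bond order. On average the two forming and breaking bonds stand at 49% of their change in bond order, with a synchronicity of 0.74 at the transition state. As for the overall position of the saddle point, the blind forecast that the transition state would be central holds: the transition state is central.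

That leaves the height of the climb. Turning to energies, what follows is electronic energy at ωB97M-V/def2-TZVP on geometries from B3LYP-D3(BJ)/ma-def2-SVP (with p functions on hydrogen) in a conductor-like polarizable continuum model of water wherever nothing else is named, with each barrier counted from the minimum at the reactant end of the path; the geometries were optimised in that medium too. Across the whole step the calculation has a reaction energy in electronic energy between the minima at the two ends of the path at ωB97M-V/def2-TZVP//B3LYP-D3(BJ)/ma-def2-SVP (with p functions on hydrogen) in a conductor-like polarizable continuum model of water that comes to -5.1 kcal/mol. Going from the gas phase to a conductor-like polarizable continuum model of water at B3LYP-D3(BJ)/ma-def2-SVP (with p functions on hydrogen), both on the geometries optimised in a conductor-like polarizable continuum model of water, in electronic energy, raises the barrier, counted from the reactant at its lowest located minimum, by 5.7 kcal/mol. Now the barrier itself, which we want from several functionals. Keeping the structures of the saddle point and of the minima on both sides as B3LYP-D3(BJ)/ma-def2-SVP (with p functions on hydrogen) gave them, the barrier in electronic energy above the minimum at the reactant end of the path in a conductor-like polarizable continuum model of water is 20.0 kcal/mol at B3LYP-D3(BJ)/ma-def2-SVP (with p functions on hydrogen), 18.7 kcal/mol at B3LYP-D3(BJ)/def2-TZVP, 20.5 kcal/mol at M06-2X/def2-TZVP, 19.8 kcal/mol at PBE0-D3(BJ)/def2-TZVP and 21.7 kcal/mol at ωB97M-V/def2-TZVP. The blind forecast of 24.0 kcal/mol for the barrier in electronic energy above the minimum at the reactant end of the path at ωB97M-V/def2-TZVP//B3LYP-D3(BJ)/ma-def2-SVP (with p functions on hydrogen) in a conductor-like polarizable continuum model of water lies 2.3 kcal/mol over the calculated value.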